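The bonds to be made and broken carry the atom labels of the reaction as drawn: `C[C:10](C)=[CH:5]F.Fc1c(F)c(F)c([C:1](=[O:7])[O:3][OH:6])c(F)c1F>>C[C:10]1(C)[C@@H:5](F)[O:6]1.Fc1c(F)c(F)c([C:1]([OH:7])=[O:3])c(F)c1F`. The step drawn here, read from left to right, is an epoxidation of an alkene by a peracid (the Prilezhaev reaction). New on the product side are C10-O6, C5-O6 and H6-O7; gone on that side are O6-H6 and O6-O3. The left side holds two molecules. The alkene has its double bond between C10 and C5; C10 carries two methyl groups, and C5 carries one fluorine and one hydrogen. The peracid has a pentafluorophenyl ring bonded to the carbonyl carbon C1, which bears O7 as its double-bonded oxygen and O3 as its single-bonded oxygen; O3 is joined to O6, and O6 carries H6. The right side also holds two molecules. The epoxide is a three-membered ring of C10, C5 and O6: O6 leaves O3 and passes to the two alkene carbons, and C10-C5 drops to a single bond. C5 is drawn with a defined configuration, its four neighbours being O6, C10, fluorine and hydrogen. The other product is pentafluorobenzoic acid, a carboxylic acid whose hydroxyl group is O7 with the former H6. H6 leaves O6 and passes to O7. At the carbonyl carbon of this acid, C1-O7 drops to a single bond and O3-C1 rises to a double bond. Reaction energies are differences between the separate, relaxed molecules of the two sides; one set of geometries, optimised at B3LYP-D3(BJ)/def2-SVP, serves both levels; all energies are electronic energies in the gas phase. The reaction energy of this step is -61.4 kcal/mol at M06-2X/def2-TZVP, -58.8 kcal/mol at ωB97M-V/def2-TZVP; the shift is +2.6 kcal/mol. Among the 503 steps counted for this class, the shift has its median at +3.1 kcal/mol; +2.5 kcal/mol to +3.8 kcal/mol holds eight of ten; this step is among those counted and lies inside that span. Given a further step of the class, the class's rule gives that step's reaction energy at ωB97M-V/def2-TZVP as the one at M06-2X/def2-TZVP plus 3.1 kcal/mol, allowing 0.7 kcal/mol (how far that span reaches from its median); what the margin covers is the shift's spread among the counted steps, not the error of either level. This step by the rule: -61.4 kcal/mol plus 3.1 kcal/mol comes to -58.3 kcal/mol; the value computed at ωB97M-V/def2-TZVP is -58.8 kcal/mol, 0.5 kcal/mol away, inside the margin.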